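In `[H]/[N:1]=[CH:3]/O[CH2:7][C:2]#[CH:4]` the nitrogen N1 carries one hydrogen and is doubly bonded to C3, a carbon with one hydrogen of its own. C3 is joined through an oxygen atom to the methylene carbon C7, and C7 bears the terminal alkyne C2-C4. H7 is one of the two hydrogens on C7.

What has to happen on the way to `[O+](=[CH:3][NH2:1])[CH-:7][C:2]#[CH:4]`? The bond C7-H7 breaks and the bond N1-H7 forms. N1 ends with two hydrogens, the oxygen is drawn with a positive formal charge and a double bond to C3, and C7 is drawn with a negative formal charge next to the alkyne. N1-C3 drops to a single bond.

Which atoms take part at the saddle point? H7 passes from C7 to N1 while C7, the oxygen, C3 and N1 stay linked, so the reacting atoms there form a ring of five atoms. The saddle point and the minima on both sides of it were optimised at B3LYP-D3(BJ)/def2-SVP; the other levels are single points on those geometries.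

How high is the climb, and how does the answer depend on the level that is asked? A convention comes before any energy: what follows is electronic energy at B3LYP-D3(BJ)/def2-SVP in the gas phase wherever nothing else is named, with each barrier counted from the minimum at the reactant end of the path.

What does leaving out the dispersion term do, with the basis set kept? The calculation gives this answer: in electronic energy in the gas phase, the change from B3LYP-D3(BJ)/def2-SVP to B3LYP/def2-SVP//B3LYP-D3(BJ)/def2-SVP moves the barrier, counted from the minimum at the reactant end of the path, by 0.4 kcal/mol, which counts as about the same.

What happens on going to the remaining level? Here the calculation finds that in electronic energy in the gas phase, the change from B3LYP-D3(BJ)/def2-SVP to M06-2X/def2-TZVP//B3LYP-D3(BJ)/def2-SVP raises the barrier, counted from the minimum at the reactant end of the path, by 4.2 kcal/mol.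

Where do the barriers themselves stand? The calculation finds that on the geometries optimised at B3LYP-D3(BJ)/def2-SVP, the saddle point's and those of the minima on both sides, the barrier in electronic energy above the minimum at the reactant end of the path in the gas phase comes to 42.5 kcal/mol at B3LYP-D3(BJ)/def2-SVP, 42.9 kcal/mol at B3LYP/def2-SVP and 46.7 kcal/mol at M06-2X/def2-TZVP.

How does the product end of the path lie relative to the reactant end? At the geometry's own level the calculation gives a reaction energy of 36.5 kcal/mol in electronic energy between the minima at the two ends of the path at B3LYP-D3(BJ)/def2-SVP in the gas phase. Next comes a reaction energy of 37.5 kcal/mol in electronic energy between the minima at the two ends of the path at B3LYP/def2-SVP//B3LYP-D3(BJ)/def2-SVP in the gas phase. The remaining level gives a reaction energy of 44.4 kcal/mol in electronic energy between the minima at the two ends of the path at M06-2X/def2-TZVP//B3LYP-D3(BJ)/def2-SVP in the gas phase.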